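Study notes: one saddle point, several levels. In `Br[C:3]#[N+:7][O-:9].C/[CH:1]=[CH:4]\c1cc(F)cc(F)c1>>C[C@H:1]1[C:3](Br)=[N:7][O:9][C@H:4]1c1cc(F)cc(F)c1`, bromine sits on C3, which is drawn triple-bonded to N7. N7 carries O9 and the formal positive charge, and O9 carries the formal negative charge. On the alkene, C1 bears a methyl group and C4 a phenyl ring with two fluorines. Reading across the arrow, two bonds form, C3-C1 and O9-C4. C1-C4 drops to a single bond, and C3-N7 is drawn double on the right. The product is a five-membered ring of C1, C3, N7, O9 and C4, with the bromine on C3 and the methyl group and the fluorinated ring on the two former alkene carbons.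

As drawn, from left to right, this step is a 1,3-dipolar cycloaddition of a nitrile oxide to an alkene.

At the saddle point the reacting atoms form a ring of five atoms. That saddle point and the minima on both sides were optimised at B3LYP-D3(BJ)/def2-SVP, and every other level here is a single point on those structures. How high is the barrier over these structures? What does each other level do to that number?

Convention for these notes: unless the sentence names something else, read every energy as electronic energy at B3LYP-D3(BJ)/def2-SVP in the gas phase and every barrier as measured from the separated molecules.

Shifts come before barriers. Start inside the geometry's own level: at B3LYP-D3(BJ)/def2-SVP, in electronic energy, the D3(BJ) dispersion term lowers the barrier, counted from the separated molecules, by 7.6 kcal/mol. Now the pair that differs in basis set alone, taken in turn: set against B3LYP-D3(BJ)/def2-SVP, ωB97X-D/def2-SVP//B3LYP-D3(BJ)/def2-SVP raises the barrier, counted from the separated molecules, by 5.3 kcal/mol; both barriers are in electronic energy in the gas phase. For its partner, set against B3LYP-D3(BJ)/def2-SVP, ωB97X-D/def2-TZVP//B3LYP-D3(BJ)/def2-SVP raises the barrier, counted from the separated molecules, by 7.4 kcal/mol; both barriers are in electronic energy in the gas phase. Next, a level with another functional and the basis set of the one before: set against B3LYP-D3(BJ)/def2-SVP, ωB97M-V/def2-TZVP//B3LYP-D3(BJ)/def2-SVP raises the barrier, counted from the separated molecules, by 5.8 kcal/mol; both barriers are in electronic energy in the gas phase. Last, the level with a functional and a basis set of its own: set against B3LYP-D3(BJ)/def2-SVP, M06-2X/6-31G(d)//B3LYP-D3(BJ)/def2-SVP raises the barrier, counted from the separated molecules, by 4.7 kcal/mol; both barriers are in electronic energy in the gas phase.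

Now the barriers, in the same order. In the calculation, this saddle point carries a barrier that comes to 6.0 kcal/mol in electronic energy above the separated molecules at B3LYP-D3(BJ)/def2-SVP in the gas phase. With the dispersion term left off, it carries a barrier that comes to 13.6 kcal/mol in electronic energy above the separated molecules at B3LYP/def2-SVP//B3LYP-D3(BJ)/def2-SVP in the gas phase. The pair comes next, with a barrier that comes to 11.3 kcal/mol in electronic energy above the separated molecules at ωB97X-D/def2-SVP//B3LYP-D3(BJ)/def2-SVP in the gas phase. Its partner brings a barrier that comes to 13.4 kcal/mol in electronic energy above the separated molecules at ωB97X-D/def2-TZVP//B3LYP-D3(BJ)/def2-SVP in the gas phase. After that stands a barrier that comes to 11.8 kcal/mol in electronic energy above the separated molecules at ωB97M-V/def2-TZVP//B3LYP-D3(BJ)/def2-SVP in the gas phase. The last entry is a barrier that comes to 10.7 kcal/mol in electronic energy above the separated molecules at M06-2X/6-31G(d)//B3LYP-D3(BJ)/def2-SVP in the gas phase.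

Now the reaction energies, again in that order. The step starts with a reaction energy of -49.5 kcal/mol in electronic energy between the separate, relaxed molecules of the two sides at B3LYP-D3(BJ)/def2-SVP in the gas phase. Next stands a reaction energy of -42.1 kcal/mol in electronic energy between the separate, relaxed molecules of the two sides at B3LYP/def2-SVP//B3LYP-D3(BJ)/def2-SVP in the gas phase. The pair opens with a reaction energy of -55.8 kcal/mol in electronic energy between the separate, relaxed molecules of the two sides at ωB97X-D/def2-SVP//B3LYP-D3(BJ)/def2-SVP in the gas phase. Its partner brings a reaction energy of -52.2 kcal/mol in electronic energy between the separate, relaxed molecules of the two sides at ωB97X-D/def2-TZVP//B3LYP-D3(BJ)/def2-SVP in the gas phase. After that comes a reaction energy of -57.7 kcal/mol in electronic energy between the separate, relaxed molecules of the two sides at ωB97M-V/def2-TZVP//B3LYP-D3(BJ)/def2-SVP in the gas phase. The last entry is a reaction energy of -61.6 kcal/mol in electronic energy between the separate, relaxed molecules of the two sides at M06-2X/6-31G(d)//B3LYP-D3(BJ)/def2-SVP in the gas phase.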